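`OC[c:6]1nc[cH:2][n:7][n:1]1.CC(C)(OC(F)(F)F)[C:4]#[CH:9]`

Two bonds to make, C6-C9 and C2-C4, and two to break, C6-N1 and N7-C2: `OC[c:6]1nc[cH:2][n:7][n:1]1.CC(C)(OC(F)(F)F)[C:4]#[CH:9]>>CC(C)(OC(F)(F)F)[c:4]1[cH:2]cn[c:6](CO)[cH:9]1.[N:7]#[N:1]`. On the left stands `OC[c:6]1nc[cH:2][n:7][n:1]1`, a ring with a hydroxymethyl group on C6 and a hydrogen on C2. N1 is bonded to C6 and to N7, and N7 is bonded to C2, so the two neighbouring nitrogens link those carbons along one side of the ring. The other side runs from C6 through the third ring nitrogen and an unlabelled carbon to C2. C6 and C2 are opposite each other in the ring. The alkyne is `CC(C)(OC(F)(F)F)[C:4]#[CH:9]`: C9 is the terminal alkyne carbon with its hydrogen, and C4 is the inner one, bonded to a quaternary carbon that carries two methyl groups and a trifluoromethoxy group. The labels pair the atoms: C6 meets C9 in one new bond, C2 meets C4 in the other. C6-N1 and N7-C2 break, and N1 and N7 leave as `N#N`. What stays is `CC(C)(OC(F)(F)F)[c:4]1[cH:2]cn[c:6](CO)[cH:9]1`, whose ring holds C4, C2, C6 and C9, with the hydroxymethyl group still on C6 and the quaternary carbon still on C4.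

As drawn, from left to right, this step is a Diels-Alder reaction of a triazine or pyridazine with an alkyne in which dinitrogen leaves in the same kinetic step. From the saddle point the path followed at this level leads down to the aromatic ring and dinitrogen and passes the bicyclic adduct's geometry without stopping at a minimum.

Conventions for everything below: energies are given in electronic energy at B3LYP-D3(BJ)/def2-SVP in the gas phase and a barrier is counted from the complex of the two partners, unless something else is named. Also, by bond order is meant the Wiberg bond order in the IAO basis, by charge the IAO charge.

Along the path, keep an eye on the new contacts C6-C9 and C2-C4 and on the ring bonds C6-N1 and N7-C2. 1% into the stretch of the path in which the bonds change, the electronic energy at B3LYP-D3(BJ)/def2-SVP in the gas phase stands at 18.8 kcal/mol above the complex of the two partners; C6-C9 is 2.46 Å long (bond order 0.09), C2-C4 is 2.55 Å long (0.08), C6-N1 is 1.35 Å long (1.37), N7-C2 is 1.34 Å long (1.44).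

Where does the transition state lie? The transition state is reached at 16% of the stretch of the path in which the bonds change. Judged by how far the bond changes have come at the transition state, 20% on average (under 40% early, over 60% late), the transition state is early; the per cent of the stretch says where it lies on the way, which is another measure. In the calculation the climb to that saddle point comes out as a barrier that comes to 27.1 kcal/mol in electronic energy above the complex of the two partners at B3LYP-D3(BJ)/def2-SVP in the gas phase. Beside it stands a barrier that comes to 27.5 kcal/mol in electronic energy above the complex of the two partners at ωB97M-V/def2-TZVP//B3LYP-D3(BJ)/def2-SVP in the gas phase.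

How do the new bonds C6-C9 and C2-C4 stand against each other at the transition state? C6-C9 and C2-C4 are about equally far along at the transition state. And the ring bonds C6-N1 and N7-C2? C6-N1 and N7-C2 are about equally far along at the transition state.

Do the bonds change together or one after the other? Along the path C6-C9 and C2-C4 change together, and along the path C6-N1 and N7-C2 change together. Along the path C6-C9 changes before C6-N1, and along the path N7-C2 lags behind C2-C4. C6-C9 has made half of its change by 27% of the stretch of the path in which the bonds change, while C6-N1 has made half of its change by 69% of that stretch. The path runs in two stages through a single transition state, with no minimum between them.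

Now C6-C9 and C2-C4 again, with C6-N1 and N7-C2 beside them. 26% into the stretch of the path in which the bonds change, the electronic energy at B3LYP-D3(BJ)/def2-SVP in the gas phase stands at 17.6 kcal/mol above the complex of the two partners; C6-C9 is 1.88 Å long (bond order 0.67), C2-C4 is 1.98 Å long (0.63), C6-N1 is 1.44 Å long (1.04), N7-C2 is 1.42 Å long (1.11).

The path goes on beyond the point at 26% of that stretch: the energy there is still 109.6 kcal/mol above the minimum at the product end of the path. The calculation gives a -92.0 kcal/mol reaction energy in electronic energy between the minima at the two ends of the path at B3LYP-D3(BJ)/def2-SVP in the gas phase.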